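The isopropyl member: `CC(C)[C-:2]([N+:4](C)=[CH2:1])[CH:6]=[C:3](C)[CH3:7]>>CC(C)/[C:2]([N:4](C)[CH3:1])=[CH:6]/[C:3](C)=[CH2:7]`

The ethyl member: `CC[C-:2]([N+:4](C)=[CH2:1])[CH:6]=[C:3](C)[CH3:7]>>CC/[C:2]([N:4](C)[CH3:1])=[CH:6]/[C:3](C)=[CH2:7]`

As drawn, from left to right, either reaction is a [1,6] shift of hydrogen from a methyl group, cis to the dipole on the far carbon of the vinyl group, to the methylene end of a vinyl azomethine ylide, giving an N-methyl-1-aminodiene.

The one change between the two structures: C2 carries an isopropyl group in the isopropyl member and an ethyl group in the ethyl member, and the rest is drawn alike. Each reactant is a neutral molecule with formal charges on neighbouring atoms: N4 is positive, C2 negative. N4 carries a methyl group and a double bond to the methylene carbon C1. C2 is also joined to the vinyl carbon C6, and C6 is double-bonded to C3, which holds two methyl groups. One of those methyl groups is C7, with its hydrogen H7. The drawn change is the same for both reactions. H7-C7 breaks and H7-C1 forms. In the same step C7-C3 rises to a double bond, C3-C6 drops to a single bond, C6-C2 rises to a double bond and N4-C1 drops to a single bond. The changed group stands on C2, an end of C6-C2: two bonds from C1 by way of N4, three bonds from C7 by way of C6 and C3. Each product is a neutral diene with double bonds at C6-C2 and C7-C3, and C2 holds the changed group and N4, now an amine nitrogen carrying two methyl groups.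

The numbers compared are barriers at B3LYP-D3(BJ)/def2-SVP in the gas phase; which barrier is the lower is said only for gaps over 1.0 kcal/mol; one set of geometries, from B3LYP-D3(BJ)/def2-SVP, serves both kinds of energy, and the harmonic frequencies come from there too; a barrier means, for both members, the height above the reactant at its lowest located minimum; the free energies are for 298.15 K, each molecule taken as an ideal gas at 1 atm.

The barriers in electronic energy are 6.0 kcal/mol for the isopropyl member and 5.7 kcal/mol for the ethyl member; with 0.3 kcal/mol between the two, the barriers are too close to call.

In free energy the barrier is 2.8 kcal/mol for the isopropyl member and 3.9 kcal/mol for the ethyl member: the isopropyl member has the lower barrier, by 1.1 kcal/mol.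

The isopropyl member's barrier moves by -3.2 kcal/mol from electronic energy to free energy, the ethyl member's by -1.8 kcal/mol; the ethyl member's barrier less the isopropyl member's makes a gap of -0.3 kcal/mol before the change and of +1.1 kcal/mol after, a move of 1.4 kcal/mol.

Over 58 counted pairs, made of 63 reactions of this class, the same change of the kind of energy moves a barrier by 0.5 kcal/mol in the median and a pair's gap by 0.4 kcal/mol, sizes without sign; eight of ten gaps move by 0.8 kcal/mol or less; of the 32 pairs with a called gap in electronic energy the order is the same in free energy for 24, the other way round for none and too close to call for 8; this pair is one of those counted.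

Where a further pair of the class comes in, the gap in free energy is estimated as the gap in electronic energy, plus or minus 0.8 kcal/mol in eight cases of ten; a single barrier moves further, though by less than twice as much: 0.5 kcal/mol in the median against 0.4 kcal/mol; what is counted is what the change of the kind of energy does to a pair's gap, not the error of the harmonic treatment.

With 1.4 kcal/mol, the move of this pair's gap lies beyond the allowance of 0.8 kcal/mol; in electronic energy the two are too close to call; in free energy the isopropyl member has the lower barrier.

How often such an estimate holds was counted on some computed cases of the class; for further cases it may hold less often.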